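A: The forecaster could see the structures and the bonds that change; it could see no number of the calculation. The reaction as drawn is `C(OC(C)(C)C)(N[C@H]([C@H](CC)C)[CH:9]=[O:3])=O.C1[C@H]([N:10](CC1)[C:2]1=[CH:1]COCC1)C(=O)[OH:4]>>C1OC[C@H:1](/[C:2](C1)=[N+:10]1/[C@H](C([O-:4])=O)CCC1)[C@H:9]([C@H](NC(OC(C)(C)C)=O)[C@@H](C)CC)[OH:3]`.

B: What kind of step is that?

A: The step is an addition of a proline enamine to an aldehyde.

B: Which bonds are at stake?

A: C9-C1 forms, O3-H4 forms and H4-O4 breaks. In the reactants H4 sits on O4 of the carboxylic acid on the proline ring. In the product O4 belongs to a carboxylate and N10 bears a formal positive charge. C2-C1 turns into a single bond, N10-C2 becomes double, and C9-O3 drops to a single bond.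

B: What did the forecaster make of the proton?

A: The forecaster reasoned that O3 could develop negative charge only if H4 were moving to neutralise it. It expected H4 near the midpoint between O3 and O4 in the transition state. It also reasoned that the developing alkoxide would be far more basic than the carboxylate. That should draw H4 slightly toward O3. The forecaster guessed a clearly stretched H4-O4 and a slightly shorter O3-H4.

B: And the height of the barrier?

A: The forecaster assumed that the acid would hold the aldehyde before any bond changes. It expected little remaining cost for bringing the partners together. The forecaster expected the electron-rich enamine and the electrophilic aldehyde to lower the barrier. It expected the trisubstituted alkene, the branched side chain, the ring oxygen and the charge separation to raise it. The forecaster concluded that these effects would balance in a single estimate.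

B: Now the calculation. What does it stand on?

A: Here the zero is the two partners' complex, with gas-phase electronic energy, where nothing else is named. Both geometries and energies are those of the neural network potential OrbMol v2.

B: How does the energy of the step come out?

A: The step as a whole has a reaction energy that comes to -3.2 kcal/mol from start to end of the path. The climb comes out as a 9.0 kcal/mol barrier. The blind guess of 11.0 kcal/mol for the barrier proved 2.0 kcal/mol too high. One initial conformer underlies the barrier.

B: What does the saddle point look like?

A: The new carbon-carbon bond shows a C9-C1 distance of 2.01 Å in the transition structure, beside a C9-C1 length of 1.58 Å at the path's product end. The bond orders are of Wiberg's kind, taken from GFN2-xTB. The enamine carbons and the aldehyde carbon carry a bond order of 0.41 for C9-C1 in the transition state, a bond order of 1.36 for C2-C1 and a bond order of 1.36 for N10-C2.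

B: And the aldehyde group?

A: It has a bond order of 1.46 for C9-O3.

B: Then the proton.

A: The bonds to H4 carry a bond order of 0.16 for O3-H4 and a bond order of 0.68 for H4-O4. On the side of the aldehyde oxygen come an O3-H4 distance of 1.00 Å at the path's product end and an O3-H4 distance of 1.49 Å at the transition state. The forecast of 1.17 Å for O3-H4 proved 0.32 Å too short.

B: And on the side of the acid?

A: The acid group shows H4-O4 of length 0.98 Å at the reactant end of the path and an H4-O4 distance of 1.03 Å in the transition structure. The forecast of 1.25 Å for H4-O4 proved 0.22 Å too long. The potential approximates ωB97M-V/def2-TZVPD. The energy of the saddle point was lowered by three tenths of a kcal/mol, to agree with DFT on steps of this kind.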